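Which bonds change in `C=CC[N+:7](=[CH2:5])[O-:3].FC(F)(F)[CH:2]=[CH2:4]>>C=CC[N:7]1[CH2:5][CH2:4][C@H:2](C(F)(F)F)[O:3]1`, and how high is the barrier of this step?

The ring in which the bonds change has five atoms at the transition state, O3, N7, C5, C4 and C2 in that order, and the shape of that transition state is exo. Three of these atoms come from the nitrone, the left-hand partner: O3 bears the formal negative charge, N7 the formal positive charge, and C5 is the methylene end of the C5-N7 double bond. N7 also carries the allyl group. The other two atoms come from the alkene: C4 is its methylene end, and C2 bears the trifluoromethyl group and one hydrogen.

The product as drawn gives the pairing: C5 is bonded to C4, and O3 is bonded to C2. So C5-C4 forms and O3-C2 forms, and two bonds form in the same step. C5-N7 drops to a single bond, and C4-C2 drops to a single bond. N7-O3 is drawn as a single bond on both sides of the arrow.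

The product carries a ring of five atoms, an isoxazolidine, in which N7 and O3 remain neighbours. The trifluoromethyl group stands on C2, next to O3, and C2 is a stereocentre as drawn. C4 and C5 are two adjacent methylene groups between C2 and N7. The formal charges on N7 and O3 are absent from the product. The allyl group on N7 keeps its carbon-carbon double bond, drawn unchanged on both sides.

How high is the barrier to this saddle point?

Energies are electronic, at B3LYP-D3(BJ)/def2-SVP; the barrier is counted from the complex of the two partners; each number in a solvent rests on single points at the gas-phase geometries and is set against the gas phase; 0.5 kcal/mol or less counts as about the same. For the step as drawn, the calculation finds a barrier of 8.5 kcal/mol in the gas phase. For acetonitrile, the conductor-like model raises the barrier by 0.8 kcal/mol; SMD raises it by 0.2 kcal/mol: the second counts as about the same as in the gas phase. For toluene, the conductor-like model raises the barrier by 0.4 kcal/mol; SMD raises it by 0.1 kcal/mol: both count as about the same as in the gas phase. In the conductor-like model the barrier comes out about the same in acetonitrile and in toluene: 0.4 kcal/mol apart. By charge is meant the IAO charge. The labelled atoms are O3, N7 and C5 of the nitrone and C2 and C4 of the alkene as drawn; at them C5-C4 and O3-C2 form, and C5-N7 and C4-C2 drop to a single bond. At the transition state the labelled atoms bear 0.24 e less charge, signs aside, than at the reactant end of the path. In every 100 steps computed alike whose labelled atoms bear over 0.10 e less charge, signs aside, at the transition state, acetonitrile in the conductor-like model lowers the barrier in 31, raises it in 31 and leaves it about the same in 38: this step belongs to the 31 with the higher barrier; in SMD acetonitrile leaves this step's barrier about the same.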